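As drawn, the open chain of `C[C:2](/[CH:7]=[C:6](/Oc1ccccc1)[CH:5]=[CH2:1])=[C:4]=O` carries two substituents beyond its hydrogens: a methyl group on C2 and a phenoxy group, bound through its oxygen, on C6. C1 is a methylene end, doubly bonded to C5. C5 and C7 each bear one hydrogen. C4 bears no hydrogen: it is the central carbon of the ketene unit, doubly bonded to its oxygen and to C2. Neither substituent stands on a carbon of the bond that forms. The methyl group stands on C2, the neighbour of C4, and the phenoxy group stands on C6, the neighbour of C5. The right-hand side of the step is `C[C:2]1=[CH:7][C:6](Oc2ccccc2)=[CH:5][CH2:1][C:4]1=O`, in which the chain has closed to a ring of six carbon atoms. The step drawn here, read from left to right, is a six-electron ring closure of a dienylketene to a cyclohexa-2,4-dienone.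

C4-C1 forms, joining the ketene carbon to the methylene end, and this bond closes the ring. Each of the other five links of the chain changes its order, and the drawn structures show each change directly. Going round from the methylene end, C5-C1 drops to a single bond. C6-C5 rises to a double bond. C7-C6 drops to a single bond. C2-C7 rises to a double bond. C4-C2 drops to a single bond. C4 keeps its double bond to oxygen and becomes the carbonyl carbon of the ring ketone. C1 keeps its two hydrogens and is now a ring methylene, bound to C4 and C5. No hydrogen moves: each labelled carbon bears the same number of hydrogens on both sides of the step. The methyl group remains on C2, which in the product is doubly bonded to C7 and bound to the carbonyl carbon C4. The phenoxy group remains on C6, which in the product is doubly bonded to C5 and singly bonded to C7. The phenyl part of that group and the methyl group take part in none of the bond changes. The two drawings fix the connectivity at the ends of the path, and they fix nothing between those ends.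

How far a bond has come means the share that it has made of its change in Wiberg bond order between the path's two ends; energies are electronic, at B3LYP-D3(BJ)/def2-SVP, in the gas phase, counted from the minimum at the reactant end of the path. The step has a barrier of 7.7 kcal/mol and a reaction energy of -34.0 kcal/mol. The saddle point in numbers: C4-C1 2.24 Å (bond order 0.27). 26%: so far the forming bond has come at the saddle point; over 94 steps of the class, computed alike, the median is 28%, and the middle eight tenths run from 25% to 29%: this step lies at the lower edge of that span, within a point of its end. Up to a reaction energy of -28.2 kcal/mol, their median, these steps make up the more downhill half, with saddle points at a median of 27%; the other half at 28%: within a point of each other: in this class the two halves do not part; this step is of the more downhill half. The 87 classes computed alike, cut in three by their median reaction energies: in the most downhill third (-107.9 kcal/mol to -31.5 kcal/mol) the classes' saddle points lie at a median of 27%, in the middle third at 39%, in the third at the uphill end (-9.5 kcal/mol to +39.7 kcal/mol) at 51%; this step's class, at -28.2 kcal/mol, is of the middle third; for related steps textbooks know this direction, the more downhill the earlier the saddle point, as the Hammond postulate. A next step of this step's class has 3 points to allow for around the class's median: eight of ten or more of its steps keep within that.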